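I start with what sits on the reacting atoms in `CO[C:2]1=[CH:1][CH:9]=[CH:7][S:4][C:6]1(C)C>>CO[C:2](/[CH:1]=[CH:9]\[CH:7]=[S:4])=[C:6](C)C`. C6 carries two methyl groups and is bonded to S4. C2, next to C6, carries a methoxy group. S4 is also bonded to C7. The ring as drawn has six atoms.

The step drawn here, read from left to right, is a six-electron ring opening of a 2H-thiopyran, in which the bond from sulfur to the saturated ring carbon breaks, to an open-chain thiocarbonyl compound with a cis middle double bond.

I follow the bonds. S4-C6 breaks. C6-C2 rises to a double bond. C1-C9 rises to a double bond. S4-C7 rises to a double bond. C2-C1 drops to a single bond, and C9-C7 drops to a single bond.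

What would one expect from this drawing? The two methyl groups on C6 should weaken the breaking bond. They should also stabilize the new double bond in the open chain. The forecaster reasoned that the methoxy group would add some stabilization to the product and to the transition state. The forecaster argued that a carbon-sulfur double bond would be weak beside the ring sigma bond it replaces. The forecaster counted a loss of cyclic conjugation against the opening too, but this was a mistake, as the saturated C6 leaves the ring with no cyclic conjugation to lose. On the forecaster's reasoning, the open chain should therefore lie above the ring. The barrier should be softened by the methyl and methoxy groups.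

Now I need numbers, so I fix the convention: energies are given in electronic energy at ωB97M-V/def2-TZVP//B3LYP-D3(BJ)/def2-SVP in the gas phase, unless something else is named, and a barrier is counted from the reactant at its lowest located minimum.

How high is the saddle point? The calculation gives a 37.4 kcal/mol barrier in electronic energy above the reactant at its lowest located minimum at ωB97M-V/def2-TZVP//B3LYP-D3(BJ)/def2-SVP in the gas phase. The blind forecast of 23.0 kcal/mol for the barrier in electronic energy above the reactant at its lowest located minimum at ωB97M-V/def2-TZVP//B3LYP-D3(BJ)/def2-SVP in the gas phase came out 14.4 kcal/mol too low.

I go through the kinds of energy one at a time. With zero-point energy I have a 35.6 kcal/mol barrier in electronic energy with zero-point energy above the reactant at its lowest located minimum at ωB97M-V/def2-TZVP//B3LYP-D3(BJ)/def2-SVP in the gas phase. Enthalpy comes next, and I write down a 35.8 kcal/mol barrier in enthalpy above the reactant at its lowest located minimum at ωB97M-V/def2-TZVP//B3LYP-D3(BJ)/def2-SVP in the gas phase.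

The free energy of activation is the gap in free energy between the saddle point and the reactant, with enthalpy and entropy both counted. Here I find a 34.8 kcal/mol barrier in free energy (harmonic, 1 atm) above the reactant at its lowest located minimum at ωB97M-V/def2-TZVP//B3LYP-D3(BJ)/def2-SVP in the gas phase. Treating the low modes differently, I get a 35.0 kcal/mol barrier in free energy (low modes after Grimme, 1 atm) above the reactant at its lowest located minimum at ωB97M-V/def2-TZVP//B3LYP-D3(BJ)/def2-SVP in the gas phase.

The standard state is the last thing to change. For the harmonic treatment, that leaves a 34.8 kcal/mol barrier in free energy (harmonic, 1 M) above the reactant at its lowest located minimum at ωB97M-V/def2-TZVP//B3LYP-D3(BJ)/def2-SVP in the gas phase. For the other treatment, I note a 35.0 kcal/mol barrier in free energy (low modes after Grimme, 1 M) above the reactant at its lowest located minimum at ωB97M-V/def2-TZVP//B3LYP-D3(BJ)/def2-SVP in the gas phase.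

Where does the count start? I go back to electronic energy and move the zero. The computed path offers a 37.3 kcal/mol barrier in electronic energy above the minimum at the reactant end of the path at ωB97M-V/def2-TZVP//B3LYP-D3(BJ)/def2-SVP in the gas phase.

Now I ask where the step leads. The path ends with a 28.7 kcal/mol reaction energy in electronic energy between the minima at the two ends of the path at ωB97M-V/def2-TZVP//B3LYP-D3(BJ)/def2-SVP in the gas phase. The hybrid functional gives a 22.5 kcal/mol reaction energy in electronic energy between the minima at the two ends of the path at B3LYP-D3(BJ)/def2-SVP in the gas phase. The relaxed molecules show a 23.9 kcal/mol reaction energy in electronic energy between the separate, relaxed molecules of the two sides at ωB97M-V/def2-TZVP//B3LYP-D3(BJ)/def2-SVP in the gas phase. The blind forecast of 8.0 kcal/mol for the reaction energy in electronic energy between the separate, relaxed molecules of the two sides at ωB97M-V/def2-TZVP//B3LYP-D3(BJ)/def2-SVP in the gas phase came out 15.9 kcal/mol too low.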